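Start with the groups on the reacting atoms, because a synthetic chemist can read a good deal straight from the drawing: `C[C:2](C)=[CH2:1].C=C[CH:7]([OH:9])[CH:8]=O>>C=C[CH:7]=[O:9].C[C:2](C)([CH:8]=O)[CH3:1]`. One partner is isobutene, where C2 carries two methyl groups, C1 is a methylene end, and the C2-C1 double bond joins them. The other partner is a small hydroxy aldehyde. Its C7 carries one hydrogen, a vinyl group, the hydroxyl oxygen O9 with its hydrogen H9, and the aldehyde carbon C8. C8 has its own hydrogen and its carbonyl oxygen, and the drawing leaves that carbonyl group intact. The vinyl group on C7 is also untouched in the drawing. Neither partner has a formal charge. By its class are meant the steps of two public data sets, computed anew, that share its pattern of bonds formed, broken and changed in order between the same elements.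

Now for the bonds in this step. The hydrogen H9 passes from O9 to C1, and the aldehyde carbon C8 passes from C7 to C2. Two bonds form, C1-H9 and C2-C8, and two break, H9-O9 and C8-C7. C7-O9 rises to a double bond, and C2-C1 drops to a single bond. At the transition state, the reacting atoms C1, C2, C8, C7, O9 and H9 form a ring of six atoms. Two separate molecules come out. One is acrolein, `C=C[CH:7]=[O:9]`, in which C7 is now an aldehyde carbon with O9 as its carbonyl oxygen and the vinyl group in place. The other is pivaldehyde, `C[C:2](C)([CH3:1])[CH:8]=O`, in which C2 now bears the aldehyde group on a new carbon-carbon bond and C1 has become a third methyl group through its new bond to the former H9.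

On geometries from B3LYP-D3(BJ)/def2-SVP throughout: electronic energies in the gas phase, with barriers from the separated molecules. The barrier of this step: 63.6 kcal/mol at M06-2X/def2-TZVP; 64.3 kcal/mol at ωB97M-V/def2-TZVP; the move, +0.7 kcal/mol. In its class, 68 steps computed alike, the same change comes to -0.3 kcal/mol in the median and to between -1.1 kcal/mol and +1.4 kcal/mol in eight of ten: this step lies inside that span. Between M06-2X/def2-TZVP and ωB97M-V/def2-TZVP the class's median move is small, -0.3 kcal/mol: on a next step of this class computed alike it is the allowance that counts: 1.7 kcal/mol around the barrier at M06-2X/def2-TZVP with the median added, as in eight of ten or more of these steps. On this step itself 63.6 kcal/mol with the median added gives 63.3 kcal/mol, 1.0 kcal/mol from the 64.3 kcal/mol at ωB97M-V/def2-TZVP: within that allowance; with nothing added the two barriers lie 0.7 kcal/mol apart; this step is one of the 68 steps counted.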